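`COC[C@:5]1(C)[CH2:4][C:7](=O)[O:3]1`

Bonds made, bonds broken: put your finger on C4-C7 and C5-O3 in `COC[C@:5]1(C)[CH2:4][C:7](=O)[O:3]1>>COC[C:5](C)=[CH2:4].O=[C:7]=[O:3]`. The step drawn here, read from left to right, is a loss of carbon dioxide from a beta-lactone ([2+2] cycloreversion to an alkene). What is the reactant? You have a four-membered ring of C5, C4, C7 and O3, a cyclic ester with C7 as its carbonyl carbon. What sits on that ring? C4 is a methylene carbon, and C5 carries a methyl group and a methoxymethyl group. Which bonds have to go? C4-C7 breaks and C5-O3 breaks, and no bond forms between atoms that were apart. What do you get from the two fragments? C4-C5 rises to a double bond, which gives you an alkene with a methylene end at C4. O3-C7 rises to a double bond, and C7 leaves with both of its oxygens as carbon dioxide. The zero of every barrier is the reactant at its lowest located minimum; every structure stays as optimised in the gas phase; a solvent model changes the energy alone; one level serves throughout, B3LYP-D3(BJ)/def2-SVP, and the energies are electronic. This step's barrier stands at 33.8 kcal/mol in the gas phase and at 29.4 kcal/mol in a conductor-like polarizable continuum model of acetonitrile; that makes a shift of -4.4 kcal/mol. Looking at all 172 counted steps of this class, the shift of the barrier has -4.1 kcal/mol as its median and -6.8 kcal/mol to -0.6 kcal/mol as the span of eight in ten; this step, itself counted, lies within that span. Should a further step of the class come up, the barrier in the conductor-like model of acetonitrile is estimated as the one in the gas phase less 4.1 kcal/mol, plus or minus 3.5 kcal/mol, the span's greatest distance from the median; that margin is on the change of medium alone; at 3.5 kcal/mol the margin is over half of the median's 4.1 kcal/mol: the rule says which way the barrier shifts rather than how far. This step's barrier by the rule is 33.8 kcal/mol less 4.1 kcal/mol, which is 29.7 kcal/mol, while the conductor-like model of acetonitrile gives 29.4 kcal/mol, a distance of 0.3 kcal/mol, inside the margin; had nothing been taken off, 4.4 kcal/mol would lie between the two.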